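`O=[N+]([O-])c1ccc([C:1]#[N+:6][CH2-:9])cc1.C[C:2]#[CH:4]`

The reacting atoms at the saddle point form a ring of five atoms, C1, N6, C9, C2 and C4, in this step: `O=[N+]([O-])c1ccc([C:1]#[N+:6][CH2-:9])cc1.C[C:2]#[CH:4]>>C[C:2]1=[CH:4][C:1](c2ccc([N+](=O)[O-])cc2)=[N:6][CH2:9]1`. As drawn, from left to right, this step is a 1,3-dipolar cycloaddition of a nitrile ylide to an alkyne.

Reading the drawing: C1, N6 and C9 come from `[CH2-:9][N+:6]#[C:1]c1ccc([N+](=O)[O-])cc1`, where C1 carries the nitrophenyl ring and C9 is the methylene end. C2 and C4 are the alkyne carbons of `[CH:4]#[C:2]C`; C2 bears the methyl group and C4 bears a hydrogen. Two bonds form, C1-C4 and C9-C2, so the terminal carbon C4 ends up on C1 and the methyl-bearing C2 ends up on C9. C1-N6 and C4-C2 are each drawn triple on the left and double on the right.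

The saddle point and the minima on both sides were optimised at B3LYP-D3(BJ)/def2-SVP. Every other level here is a single point on those geometries. Open questions for later me: how high is the barrier at the geometry's own level, what do the two single points give, and how far does each one sit from that starting value?

What follows is electronic energy at B3LYP-D3(BJ)/def2-SVP in the gas phase, with each barrier counted from the separated molecules, wherever nothing else is named. Own level first: the calculation finds a barrier of 7.2 kcal/mol in electronic energy above the separated molecules at B3LYP-D3(BJ)/def2-SVP in the gas phase. Now the single points, on the same structures. The first of them yields a barrier of 7.3 kcal/mol in electronic energy above the separated molecules at PBE0-D3(BJ)/def2-TZVP//B3LYP-D3(BJ)/def2-SVP in the gas phase. The second brings a barrier of 10.6 kcal/mol in electronic energy above the separated molecules at ωB97X-D/6-311+G(d,p)//B3LYP-D3(BJ)/def2-SVP in the gas phase.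

Now the far end of the path, where `CC1=CC(c2ccc([N+](=O)[O-])cc2)=NC1` stands against the two starting molecules. The geometry's own level has a -93.6 kcal/mol reaction energy in electronic energy between the separate, relaxed molecules of the two sides at B3LYP-D3(BJ)/def2-SVP in the gas phase. For the first single point, the entry is a -99.9 kcal/mol reaction energy in electronic energy between the separate, relaxed molecules of the two sides at PBE0-D3(BJ)/def2-TZVP//B3LYP-D3(BJ)/def2-SVP in the gas phase. For the second, it is a -97.8 kcal/mol reaction energy in electronic energy between the separate, relaxed molecules of the two sides at ωB97X-D/6-311+G(d,p)//B3LYP-D3(BJ)/def2-SVP in the gas phase.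

Back to the saddle point, for the last question, with the levels in the same order. How far does the first single point sit from the starting value? In electronic energy in the gas phase, the change from B3LYP-D3(BJ)/def2-SVP to PBE0-D3(BJ)/def2-TZVP//B3LYP-D3(BJ)/def2-SVP moves the barrier, counted from the separated molecules, by 0.1 kcal/mol: the two values count as about the same. And the second single point? In electronic energy in the gas phase, the change from B3LYP-D3(BJ)/def2-SVP to ωB97X-D/6-311+G(d,p)//B3LYP-D3(BJ)/def2-SVP raises the barrier, counted from the separated molecules, by 3.4 kcal/mol.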